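The propyl member is drawn as `CCC[C:9]1=[C:4](C(=O)OC)[C:2](=[O:5])[C:1](=[O:10])[N:8]1C>>CCC/[C:9]([C:4](C(=O)OC)=[C:2]=[O:5])=[N:8]\C.[C-:1]#[O+:10]`, and the trifluoromethyl member as `COC(=O)[C:4]1=[C:9](C(F)(F)F)[N:8](C)[C:1](=[O:10])[C:2]1=O>>COC(=O)[C:4](/[C:9](C(F)(F)F)=[N:8]/C)=[C:2]=O.[C-:1]#[O+:10]`. The two reactions shown share their class: either one, taken from left to right as drawn, is a loss of carbon monoxide from a pyrrole-2,3-dione to an imidoylketene.

In the propyl member and the trifluoromethyl member alike, the left-hand side is one molecule: a five-membered ring of N8, C1, C2, C4 and C9, with a double bond between C4 and C9, a carbonyl oxygen on C2, O10 on C1, a methyl group on N8 and a methyl ester group on C4. The right-hand side is two molecules: carbon monoxide, made up of C1 and O10, and an open chain in which C9 links N8 and C4. Two bonds break, N8-C1 and C1-C2, so the ring is gone and C1 stands apart from the chain. No pair of atoms is joined on the right-hand side that was unjoined on the left-hand side. N8-C9 rises to a double bond, C2-C4 rises to a double bond, and C1-O10 rises to a triple bond, while C4-C9 drops to a single bond. C2 is then the central carbon of a ketene.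

One group differs between the members: a propyl group in the propyl member, a trifluoromethyl group in the trifluoromethyl member. On the left-hand side it sits on the ring atom C9, an atom with two changing bonds, N8-C9 and C4-C9, and next to N8, one end of the breaking bond N8-C1. On the right-hand side it sits on C9 as the carbon of the chain's carbon-nitrogen double bond.

The four numbers rest on the structures optimised in the gas phase; one definition serves both members: right-hand side less left-hand side, taken between the separate, relaxed molecules of the two sides; reaction energies are ranked with their signs, the more negative being the lower, and not ranked at 1.0 kcal/mol or less apart; the level B3LYP-D3(BJ)/def2-SVP and electronic energy are common to the four reaction energies. The reaction energies in the gas phase are 42.0 kcal/mol (the propyl member) and 35.2 kcal/mol (the trifluoromethyl member): a difference of 6.8 kcal/mol, and the trifluoromethyl member lies lower. Taken in a conductor-like polarizable continuum model of acetonitrile, the reaction energy is 48.2 kcal/mol in the propyl member's case and 38.9 kcal/mol in the trifluoromethyl member's; the trifluoromethyl member's reaction energy is the lower of the two, by 9.3 kcal/mol. On paper, the trifluoromethyl member's reaction forwards and the propyl member's backwards add up to an exchange, whose energy is the trifluoromethyl member's reaction energy less the propyl member's. As the medium changes, the propyl member's reaction energy shifts by +6.2 kcal/mol, the trifluoromethyl member's by +3.7 kcal/mol; with its sign, the difference is -6.8 kcal/mol before and -9.3 kcal/mol after the change, 2.5 kcal/mol apart. The count for this class covers 202 pairs built from 139 reactions: the median sizes are 4.5 kcal/mol for the shift of a reaction energy and 0.7 kcal/mol for the change of a difference; in eight pairs out of ten the change stays at 1.6 kcal/mol or less; for the 150 pairs that can be ranked in the gas phase, the ranking in the conductor-like model of acetonitrile is the same in 135, reversed in none and too close to call in 15; this pair is part of that count. If a further pair from the class is to be judged, the difference in the gas phase serves as the estimate in the conductor-like model of acetonitrile, to within 1.6 kcal/mol eight times out of ten; of the 150 ranked pairs the ranking survives in 135; single reaction energies are shifted at least twice as much, 4.5 kcal/mol against 0.7 kcal/mol in the median; the counts compare one setting with the other and give no verdict on the continuum model. Carried over unchanged, this pair's difference would be off by 2.5 kcal/mol, outside the 1.6 kcal/mol allowed; in the gas phase as in the conductor-like model of acetonitrile, the lower reaction energy belongs to the trifluoromethyl member.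

How often such an estimate holds was counted on some computed cases of the class; for further cases it may hold less often.

B3LYP-D3(BJ)/def2-SVP puts the gas-phase reaction energies too high: on the same geometries ωB97M-V/def2-TZVP gives +31.1 kcal/mol for the propyl member and +24.4 kcal/mol for the trifluoromethyl member.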